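Student: In `C[Si](C)(C)[C:1]1=[C:8](C)[CH2:3][O:6][C:9](=O)[CH2:5]1>>C[Si](C)(C)[C:1]([C:8](C)=[CH2:3])=[CH2:5].O=[C:9]=[O:6]`, which bonds have to be made and broken, and what should I make of the barrier of this step?

Tutor: The bonds that have to break are C5-C9 and C3-O6, and the bonds that have to be made are double bonds on three pairs of atoms already joined: C1-C5, C3-C8 and O6-C9. As drawn, from left to right, this step is a retro-hetero-Diels-Alder loss of carbon dioxide from a 3,6-dihydro-2-pyranone to a diene.

Take the reactant, `C[C:8]1=[C:1]([Si](C)(C)C)[CH2:5][C:9](=O)[O:6][CH2:3]1`, atom by atom. Its ring holds six atoms, and going round it you meet C1, C8, C3, O6, C9 and C5. C1 and C8 are the two ring carbons joined by the drawn carbon-carbon double bond. C1 carries the trimethylsilyl group, attached through silicon, and C8 carries a methyl group. C3 and C5 are methylene carbons with two hydrogens each: C3 stands between C8 and O6, and C5 stands between C1 and C9. O6 is the ring oxygen. C9 is the carbonyl carbon of the ester group, bonded to O6 and C5, and its carbonyl oxygen lies outside the ring.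

Now read across the arrow. C5-C9 breaks, and C3-O6 breaks in the same step. These two breaks divide the ring into a piece of two atoms, O6 and C9, and a piece of four atoms, C5, C1, C8 and C3. No hydrogen changes its place, and the silyl and methyl groups stay where they are drawn.

The four-atom piece is the open-chain diene `[CH2:3]=[C:8](C)[C:1](=[CH2:5])[Si](C)(C)C`: C1-C8 drops to a single bond, C1-C5 and C3-C8 each rise to a double bond, and C5 and C3 are now terminal methylene carbons. The two-atom piece, with the carbonyl oxygen, is `O=[C:9]=[O:6]`: O6-C9 rises to a double bond, and C9 now bears two double bonds to oxygen.

In this class one molecule passes through the saddle point; level, geometries and harmonic frequencies: B3LYP-D3(BJ)/def2-SVP; an ideal gas, 298.15 K, 1 atm; barriers count from the reactant at its lowest located minimum. From electronic to Gibbs free energy a barrier adds three changes: zero-point energy, thermal enthalpy, and entropy times minus the temperature. The barrier goes from 40.3 kcal/mol in electronic energy to 38.2 kcal/mol in free energy: by -2.1 kcal/mol. In the 491 reactions counted for this class the median correction is -2.2 kcal/mol, four in five from -2.9 kcal/mol to -1.4 kcal/mol; here it lies inside that range. For a further reaction of the class: its electronic barrier less 2.2 kcal/mol, margin 0.8 kcal/mol: enough in at least four of five counted reactions. What the median correction gives here, 38.1 kcal/mol, misses the computed 38.2 kcal/mol by 0.1 kcal/mol: inside the margin.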